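The starting ether `C/[CH:3]=[CH:8]/[CH2:1][O:13][c:5]1[cH:2][cH:4][c:12](Br)[cH:6][cH:7]1` carries its reacting atoms in a short chain. O13 links the ring carbon C5 to the methylene carbon C1; C1 is bonded to C8, and C8 is joined by a double bond to C3, which bears a methyl group. C2 is a ring carbon next to C5 and carries a hydrogen. The bromine sits on C12, the ring carbon opposite C5.

Both paths change the same two sigma bonds. C2-C3 forms, and O13-C1 breaks. In the drawn product C5-O13 rises to a double bond, C1-C8 rises to a double bond, and C8-C3 drops to a single bond. C2 and C3 both become stereocentres, and the fork lies there. The chair path gives `C=C[C@H](C)[C@H]1C=C(Br)C=CC1=O` and the boat path gives `C=C[C@@H](C)[C@H]1C=C(Br)C=CC1=O`, two products that differ in the relative configuration at these two carbons.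

From the structures alone, the forecaster reasoned that a chair array would keep its six atoms staggered with the reacting ends well aligned. It reasoned that a boat array would bring the two unsaturated halves into eclipsed contact. The forecaster thought that the flat ring should compress the difference between the two shapes. The methyl group on C3 was expected to lie away from the ring in the chair shape. The bromine on C12 was expected to act on both paths alike. The forecaster expected that the chair path would have the lower barrier, by a moderate gap.

For what follows, energies are given in electronic energy at ωB97M-V/def2-TZVP//B3LYP-D3(BJ)/def2-SVP in the gas phase, unless something else is named, and a barrier is counted from the reactant at its lowest located minimum. On the order of the two barriers, the blind forecast that the chair path would have the lower barrier holds: the barrier in electronic energy above the reactant at its lowest located minimum at ωB97M-V/def2-TZVP//B3LYP-D3(BJ)/def2-SVP in the gas phase on the chair path, 40.1 kcal/mol, is lower than that on the boat path, 43.0 kcal/mol. As to its size, the blind forecast of 3.5 kcal/mol for the gap by which the chair path would lie below the other, both barriers taken in electronic energy above the reactant at its lowest located minimum at ωB97M-V/def2-TZVP//B3LYP-D3(BJ)/def2-SVP in the gas phase, came out 0.6 kcal/mol too large, which counts as a hit.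

The two saddle points can now be followed in turn. The optimised chair structure has lengths of 2.23 Å for C2-C3 and 2.23 Å for O13-C1 at the chair transition state. For the shares of change, by bond order is meant the Wiberg bond order in the IAO basis, at B3LYP-D3(BJ)/def2-SVP. By that count C2-C3 has made 39% of its change in bond order at the chair transition state, while O13-C1 has made 76% of its change in bond order. The boat structure shows lengths of 2.29 Å for C2-C3 and 2.36 Å for O13-C1 at the boat transition state. There C2-C3 has made 36% of its change in bond order, and O13-C1 has made 82% of its change in bond order.

From the common zero, the barrier in electronic energy above the reactant at its lowest located minimum at ωB97M-V/def2-TZVP//B3LYP-D3(BJ)/def2-SVP in the gas phase of the chair path lies 2.9 kcal/mol below that of the boat path. In the calculation, the chair path is favoured over the boat path, of the paths computed.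

The product sides come next: the reaction energy in electronic energy between the separate, relaxed molecules of the two sides at ωB97M-V/def2-TZVP//B3LYP-D3(BJ)/def2-SVP in the gas phase on the boat path, 11.4 kcal/mol, and that on the chair path, 11.7 kcal/mol, are about the same. On the position along the path, the transition state is central in both paths. For the breaking bond, O13-C1 at the boat transition state, 2.36 Å, is longer than that bond at the chair transition state, 2.23 Å, and the share of its change in bond order that O13-C1 has made at the chair transition state, 76%, is smaller than that at the boat transition state, 82%. For the forming bond, the share of its change in bond order that C2-C3 has made at the boat transition state, 36%, and that at the chair transition state, 39%, are about the same.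

And the C2-C3 distance at the transition state?

In this pair the lower barrier in electronic energy above the reactant at its lowest located minimum at ωB97M-V/def2-TZVP//B3LYP-D3(BJ)/def2-SVP in the gas phase goes with the shorter C2-C3 distance at the transition state.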